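`C[S@:4](=O)[O:1][CH2:7][CH:8]=[CH2:6]`

Look at what sits on the sulfur S4 in this step: `C[S@:4](=O)[O:1][CH2:7][CH:8]=[CH2:6]>>C[S@@:4](=O)([CH2:6][CH:8]=[CH2:7])=[O:1]`. S4 carries a methyl group, a doubly bonded oxygen and O1, and O1 links it to the allyl chain at C7. Next along that chain comes C8, and C6 is the terminal methylene end of its double bond.

As drawn, from left to right, this step is a [2,3] rearrangement of an allyl sulfinate to an allyl sulfone.

Which bonds must change? C6-S4 forms and C7-O1 breaks. C8-C7 rises to a double bond, O1-S4 rises to a double bond, and C6-C8 drops to a single bond. The reacting atoms S4, O1, C7, C8 and C6 form a ring of five atoms at the transition state.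

What would you expect from these structures alone? The forecaster reasoned that a sulfone with two strong sulfur-oxygen double bonds should be more stable than a sulfinate with one. It concluded that the step should be exothermic. The forecaster pictured an easy transition state for a flexible unsubstituted chain. It reasoned that the sulfur lone pair would be well placed to engage C6. It mistakenly thought that the allyl group would offer no cation stabilization, when in fact an allyl cation is stabilized by resonance, and it also thought that the gas phase would raise a polar transition state slightly.

So how high is the barrier? What follows is electronic energy at ωB97M-V/def2-TZVP on geometries from B3LYP-D3(BJ)/def2-SVP in the gas phase wherever nothing else is named, with each barrier counted from the reactant at its lowest located minimum. The calculation gives a barrier in electronic energy above the reactant at its lowest located minimum at ωB97M-V/def2-TZVP//B3LYP-D3(BJ)/def2-SVP in the gas phase that comes to 36.1 kcal/mol. On that height, the blind forecast of 28.0 kcal/mol for the barrier in electronic energy above the reactant at its lowest located minimum at ωB97M-V/def2-TZVP//B3LYP-D3(BJ)/def2-SVP in the gas phase lies 8.1 kcal/mol under the calculated value.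

Now walk through the kinds of energy. Zero-point energy is the vibrational energy that every molecule retains in its lowest vibrational state. With that term you reach a barrier in electronic energy with zero-point energy above the reactant at its lowest located minimum at ωB97M-V/def2-TZVP//B3LYP-D3(BJ)/def2-SVP in the gas phase that comes to 35.1 kcal/mol. Enthalpy comes next, with a barrier in enthalpy above the reactant at its lowest located minimum at ωB97M-V/def2-TZVP//B3LYP-D3(BJ)/def2-SVP in the gas phase that comes to 34.8 kcal/mol. Then you arrive at a barrier in free energy (harmonic, 1 atm) above the reactant at its lowest located minimum at ωB97M-V/def2-TZVP//B3LYP-D3(BJ)/def2-SVP in the gas phase that comes to 35.8 kcal/mol. Change the standard state and you read a barrier in free energy (harmonic, 1 M) above the reactant at its lowest located minimum at ωB97M-V/def2-TZVP//B3LYP-D3(BJ)/def2-SVP in the gas phase that comes to 35.8 kcal/mol. Treat the low modes differently and you have a barrier in free energy (low modes after Grimme, 1 atm) above the reactant at its lowest located minimum at ωB97M-V/def2-TZVP//B3LYP-D3(BJ)/def2-SVP in the gas phase that comes to 35.5 kcal/mol. Change the standard state once again and you find a barrier in free energy (low modes after Grimme, 1 M) above the reactant at its lowest located minimum at ωB97M-V/def2-TZVP//B3LYP-D3(BJ)/def2-SVP in the gas phase that comes to 35.5 kcal/mol.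

What happens if you keep the geometries and change the functional? Keeping the structures of the saddle point and of the minima on both sides as B3LYP-D3(BJ)/def2-SVP gave them, the barrier in electronic energy above the reactant at its lowest located minimum in the gas phase is 35.6 kcal/mol at B3LYP-D3(BJ)/def2-SVP, 33.7 kcal/mol at B3LYP/6-31G(d), 37.8 kcal/mol at M06-2X/def2-TZVP, 42.1 kcal/mol at ωB97X-D/def2-SVP and 36.1 kcal/mol at ωB97M-V/def2-TZVP. Take the shifts one at a time. Going from B3LYP-D3(BJ)/def2-SVP to B3LYP/6-31G(d)//B3LYP-D3(BJ)/def2-SVP, in electronic energy in the gas phase, lowers the barrier, counted from the reactant at its lowest located minimum, by 1.9 kcal/mol. Then, going from B3LYP-D3(BJ)/def2-SVP to M06-2X/def2-TZVP//B3LYP-D3(BJ)/def2-SVP, in electronic energy in the gas phase, raises the barrier, counted from the reactant at its lowest located minimum, by 2.2 kcal/mol. And going from B3LYP-D3(BJ)/def2-SVP to ωB97X-D/def2-SVP//B3LYP-D3(BJ)/def2-SVP, in electronic energy in the gas phase, raises the barrier, counted from the reactant at its lowest located minimum, by 6.5 kcal/mol.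

Where does the step lead? The path ends with a -11.0 kcal/mol reaction energy in electronic energy between the minima at the two ends of the path at ωB97M-V/def2-TZVP//B3LYP-D3(BJ)/def2-SVP in the gas phase. Beside it stands a 3.4 kcal/mol reaction energy in electronic energy between the minima at the two ends of the path at B3LYP-D3(BJ)/def2-SVP in the gas phase. Next comes a -12.7 kcal/mol reaction energy in electronic energy between the separate, relaxed molecules of the two sides at ωB97M-V/def2-TZVP//B3LYP-D3(BJ)/def2-SVP in the gas phase. The blind forecast of -21.0 kcal/mol for the reaction energy in electronic energy between the separate, relaxed molecules of the two sides at ωB97M-V/def2-TZVP//B3LYP-D3(BJ)/def2-SVP in the gas phase lies 8.3 kcal/mol under the calculated value.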